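Five atoms make up the ring in which the bonds change at the saddle point of `CC[C:6]#[N+:2][O-:9].CO[C:3]#[CH:8]>>CC[c:6]1[n:2][o:9][c:3](OC)[cH:8]1`: C6, N2 and O9 from `CCC#[N+][O-]`, C3 and C8 from `C#COC`. As drawn, from left to right, this step is a 1,3-dipolar cycloaddition of a nitrile oxide to an alkyne.

Two bonds form, C6-C8 and O9-C3. C6 carries the ethyl group, C3 carries the methoxy group, and C8 carries a hydrogen. In `CC[c:6]1[cH:8][c:3](OC)[o:9][n:2]1`, O9 stands between N2 and C3, and C8 stands between C3 and C6. How high is the barrier to this step, what is its reaction energy, and how far do the two numbers differ from one level to another?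

Here the level is B3LYP-D3(BJ)/def2-SVP in the gas phase, energies are told in electronic energy and a barrier is measured from the separated molecules, save where something else is named. The saddle point and the minima on both sides were optimised at this level, and every other level is a single point on those geometries.

What does the geometry's own level give? The calculation yields a barrier that comes to 8.3 kcal/mol above the separated molecules, in electronic energy at B3LYP-D3(BJ)/def2-SVP in the gas phase. Beside it stands a -90.6 kcal/mol reaction energy between the separate, relaxed molecules of the two sides, in electronic energy at B3LYP-D3(BJ)/def2-SVP in the gas phase.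

What becomes of these numbers at B3LYP/def2-SVP, on the same basis set? On those geometries the step has a barrier that comes to 13.2 kcal/mol above the separated molecules, in electronic energy at B3LYP/def2-SVP//B3LYP-D3(BJ)/def2-SVP in the gas phase. For the two sides of the step it has a -85.7 kcal/mol reaction energy between the separate, relaxed molecules of the two sides, in electronic energy at B3LYP/def2-SVP//B3LYP-D3(BJ)/def2-SVP in the gas phase. Set against B3LYP-D3(BJ)/def2-SVP, B3LYP/def2-SVP//B3LYP-D3(BJ)/def2-SVP raises the barrier, counted from the separated molecules, by 4.9 kcal/mol; both barriers are in electronic energy in the gas phase.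

Another basis set comes next: what does B3LYP-D3(BJ)/def2-TZVP say? Here the step has a barrier that comes to 10.8 kcal/mol above the separated molecules, in electronic energy at B3LYP-D3(BJ)/def2-TZVP//B3LYP-D3(BJ)/def2-SVP in the gas phase. Its two sides are separated by a -85.0 kcal/mol reaction energy between the separate, relaxed molecules of the two sides, in electronic energy at B3LYP-D3(BJ)/def2-TZVP//B3LYP-D3(BJ)/def2-SVP in the gas phase. Set against B3LYP-D3(BJ)/def2-SVP, B3LYP-D3(BJ)/def2-TZVP//B3LYP-D3(BJ)/def2-SVP raises the barrier, counted from the separated molecules, by 2.5 kcal/mol; both barriers are in electronic energy in the gas phase.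

Three levels remain. With that basis set kept, what does M06-2X/def2-TZVP give? On the same geometries the step shows a barrier that comes to 15.7 kcal/mol above the separated molecules, in electronic energy at M06-2X/def2-TZVP//B3LYP-D3(BJ)/def2-SVP in the gas phase. Next to it stands a -89.0 kcal/mol reaction energy between the separate, relaxed molecules of the two sides, in electronic energy at M06-2X/def2-TZVP//B3LYP-D3(BJ)/def2-SVP in the gas phase. Set against B3LYP-D3(BJ)/def2-SVP, M06-2X/def2-TZVP//B3LYP-D3(BJ)/def2-SVP raises the barrier, counted from the separated molecules, by 7.4 kcal/mol; both barriers are in electronic energy in the gas phase.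

And ωB97M-V/def2-TZVP? On those geometries the step comes out with a barrier that comes to 13.6 kcal/mol above the separated molecules, in electronic energy at ωB97M-V/def2-TZVP//B3LYP-D3(BJ)/def2-SVP in the gas phase. For the whole step it has a -94.4 kcal/mol reaction energy between the separate, relaxed molecules of the two sides, in electronic energy at ωB97M-V/def2-TZVP//B3LYP-D3(BJ)/def2-SVP in the gas phase. Set against B3LYP-D3(BJ)/def2-SVP, ωB97M-V/def2-TZVP//B3LYP-D3(BJ)/def2-SVP raises the barrier, counted from the separated molecules, by 5.3 kcal/mol; both barriers are in electronic energy in the gas phase.

What remains is ωB97X-D/6-311+G(d,p), on a basis set of another family. The step shows a barrier that comes to 13.6 kcal/mol above the separated molecules, in electronic energy at ωB97X-D/6-311+G(d,p)//B3LYP-D3(BJ)/def2-SVP in the gas phase. Beside that barrier stands a -91.2 kcal/mol reaction energy between the separate, relaxed molecules of the two sides, in electronic energy at ωB97X-D/6-311+G(d,p)//B3LYP-D3(BJ)/def2-SVP in the gas phase. Set against B3LYP-D3(BJ)/def2-SVP, ωB97X-D/6-311+G(d,p)//B3LYP-D3(BJ)/def2-SVP raises the barrier, counted from the separated molecules, by 5.3 kcal/mol; both barriers are in electronic energy in the gas phase.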